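`[CH:6]#[N+:8][NH-:3].CNC(=O)[CH:9]=[CH2:1]`

Student: If I read a barrier for this cycloaddition in a paper, how does that number depend on the level at which it was evaluated?

Tutor: Begin with the ring of atoms in which the bonds change. At the saddle point the reacting atoms C6, N8, N3, C1 and C9 form a ring of five atoms, with the amide carbonyl group s-cis to the C9-C1 double bond. Three of them come from `[CH:6]#[N+:8][NH-:3]`, where C6 is a terminal carbon, N8 carries the formal positive charge and N3 the formal negative charge. The other two are the alkene carbons of `CNC(=O)[CH:9]=[CH2:1]`; C9 bears the methylamide group and C1 is the methylene end.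

Now read the product, `CNC(=O)[C@H:9]1[CH:6]=[N:8][NH:3][CH2:1]1`. Two bonds form: C6-C9 is a new bond, and N3-C1 is a new bond. Inside the three-atom partner, C6-N8 is drawn triple on the left and double on the right. In the alkene, C9-C1 drops to a single bond. The whole step is `[CH:6]#[N+:8][NH-:3].CNC(=O)[CH:9]=[CH2:1]>>CNC(=O)[C@H:9]1[CH:6]=[N:8][NH:3][CH2:1]1`.

The saddle point and the minima on both sides were optimised at B3LYP-D3(BJ)/def2-SVP, and every other level here is a single point on those geometries. That leaves your question in a sharper form. What barrier does each level give for this step? What reaction energy does each give? And how does each stand against the level of the geometry?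

One convention before any energy: barriers are counted from the separated molecules; unless something else is named they are given in electronic energy, in the gas phase, at B3LYP-D3(BJ)/def2-SVP.

For the barriers, with the saddle point and the minima on both sides kept as optimised at B3LYP-D3(BJ)/def2-SVP, the barrier in electronic energy above the separated molecules in the gas phase comes to 1.6 kcal/mol at B3LYP-D3(BJ)/def2-SVP, 0.7 kcal/mol at B3LYP-D3(BJ)/6-31G(d), 0.7 kcal/mol at PBE0-D3(BJ)/def2-SVP, 2.5 kcal/mol at PBE0-D3(BJ)/def2-TZVP, 4.6 kcal/mol at ωB97M-V/def2-TZVP and 6.5 kcal/mol at ωB97X-D/def2-TZVP.

The reaction energies come next, in the same order of levels. The level of the geometry yields a reaction energy of -63.3 kcal/mol in electronic energy between the separate, relaxed molecules of the two sides at B3LYP-D3(BJ)/def2-SVP in the gas phase. With the other small basis set one finds a reaction energy of -65.4 kcal/mol in electronic energy between the separate, relaxed molecules of the two sides at B3LYP-D3(BJ)/6-31G(d)//B3LYP-D3(BJ)/def2-SVP in the gas phase. The two single points of the next family give a reaction energy of -72.8 kcal/mol in electronic energy between the separate, relaxed molecules of the two sides at PBE0-D3(BJ)/def2-SVP//B3LYP-D3(BJ)/def2-SVP in the gas phase and then a reaction energy of -68.0 kcal/mol in electronic energy between the separate, relaxed molecules of the two sides at PBE0-D3(BJ)/def2-TZVP//B3LYP-D3(BJ)/def2-SVP in the gas phase. The remaining two are a reaction energy of -68.4 kcal/mol in electronic energy between the separate, relaxed molecules of the two sides at ωB97M-V/def2-TZVP//B3LYP-D3(BJ)/def2-SVP in the gas phase and a reaction energy of -66.0 kcal/mol in electronic energy between the separate, relaxed molecules of the two sides at ωB97X-D/def2-TZVP//B3LYP-D3(BJ)/def2-SVP in the gas phase.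

Now the shifts of the barrier against the geometry's own level, one at a time. Going from B3LYP-D3(BJ)/def2-SVP to B3LYP-D3(BJ)/6-31G(d)//B3LYP-D3(BJ)/def2-SVP, in electronic energy in the gas phase, moves the barrier, counted from the separated molecules, by 0.9 kcal/mol, which counts as about the same. Going from B3LYP-D3(BJ)/def2-SVP to PBE0-D3(BJ)/def2-SVP//B3LYP-D3(BJ)/def2-SVP, in electronic energy in the gas phase, moves the barrier, counted from the separated molecules, by 0.9 kcal/mol, which counts as about the same. Going from B3LYP-D3(BJ)/def2-SVP to PBE0-D3(BJ)/def2-TZVP//B3LYP-D3(BJ)/def2-SVP, in electronic energy in the gas phase, moves the barrier, counted from the separated molecules, by 1.0 kcal/mol, which counts as about the same. Going from B3LYP-D3(BJ)/def2-SVP to ωB97M-V/def2-TZVP//B3LYP-D3(BJ)/def2-SVP, in electronic energy in the gas phase, raises the barrier, counted from the separated molecules, by 3.0 kcal/mol. Going from B3LYP-D3(BJ)/def2-SVP to ωB97X-D/def2-TZVP//B3LYP-D3(BJ)/def2-SVP, in electronic energy in the gas phase, raises the barrier, counted from the separated molecules, by 5.0 kcal/mol.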